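`O=[N+]([O-])/[CH:2]=[CH:4]/[CH:9]=[CH2:5].Fc1cc(F)cc(C[CH:8]=[O:3])c1`

Two bonds have to be made, C2-C8 and C5-O3, in the reaction as drawn: `O=[N+]([O-])/[CH:2]=[CH:4]/[CH:9]=[CH2:5].Fc1cc(F)cc(C[CH:8]=[O:3])c1>>O=[N+]([O-])[C@@H:2]1[CH:4]=[CH:9][CH2:5][O:3][C@@H:8]1Cc1cc(F)cc(F)c1`. Three drawn double bonds give way as well: C2-C4 drops to a single bond, C9-C5 drops to a single bond and C8-O3 drops to a single bond, while C4-C9 rises to a double bond. The product is a six-membered ring of five carbons and O3, with the nitro group on C2 and the difluorobenzyl group on C8.

As drawn, from left to right, this step is a hetero-Diels-Alder reaction of a diene with a heterodienophile.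

What must a careful reader know before trusting any barrier for this step? The level that found the geometry, for a start. The saddle point and the minima on both sides were optimised at B3LYP-D3(BJ)/def2-SVP, and every other level here is a single point on those geometries. At the saddle point the reacting atoms form a ring of six atoms, and the shape is endo. How high is the barrier? How far does it shift with each other level? What energy lies between the two sides? Here the level is B3LYP-D3(BJ)/def2-SVP in the gas phase, energies are told in electronic energy and a barrier is measured from the separated molecules, save where something else is named.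

Take M06-2X/6-311+G(d,p): what does it do to the barrier? Set against B3LYP-D3(BJ)/def2-SVP, M06-2X/6-311+G(d,p)//B3LYP-D3(BJ)/def2-SVP raises the barrier, counted from the separated molecules, by 4.1 kcal/mol; both barriers are in electronic energy in the gas phase. Next comes M06-2X/6-31G(d), a change of basis set alone, and the same question stands. Set against B3LYP-D3(BJ)/def2-SVP, M06-2X/6-31G(d)//B3LYP-D3(BJ)/def2-SVP raises the barrier, counted from the separated molecules, by 2.0 kcal/mol; both barriers are in electronic energy in the gas phase. What of PBE0-D3(BJ)/def2-TZVP, a different name altogether? Set against B3LYP-D3(BJ)/def2-SVP, PBE0-D3(BJ)/def2-TZVP//B3LYP-D3(BJ)/def2-SVP raises the barrier, counted from the separated molecules, by 3.0 kcal/mol; both barriers are in electronic energy in the gas phase. Then ωB97X-D/6-311+G(d,p): what shift does it bring? Set against B3LYP-D3(BJ)/def2-SVP, ωB97X-D/6-311+G(d,p)//B3LYP-D3(BJ)/def2-SVP raises the barrier, counted from the separated molecules, by 6.2 kcal/mol; both barriers are in electronic energy in the gas phase. And ωB97X-D/def2-TZVP, with the same name before the slash and another basis set? Set against B3LYP-D3(BJ)/def2-SVP, ωB97X-D/def2-TZVP//B3LYP-D3(BJ)/def2-SVP raises the barrier, counted from the separated molecules, by 8.6 kcal/mol; both barriers are in electronic energy in the gas phase.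

A shift is only a difference. Which barrier belongs to each level? With the saddle point and the minima on both sides kept as optimised at B3LYP-D3(BJ)/def2-SVP, the barrier in electronic energy above the separated molecules in the gas phase comes to 13.6 kcal/mol at B3LYP-D3(BJ)/def2-SVP, 17.7 kcal/mol at M06-2X/6-311+G(d,p), 15.6 kcal/mol at M06-2X/6-31G(d), 16.6 kcal/mol at PBE0-D3(BJ)/def2-TZVP, 19.8 kcal/mol at ωB97X-D/6-311+G(d,p) and 22.2 kcal/mol at ωB97X-D/def2-TZVP.

One quantity is still open: what energy separates the two sides of the step at each level? The calculation gives a reaction energy that comes to -27.1 kcal/mol between the separate, relaxed molecules of the two sides, in electronic energy at B3LYP-D3(BJ)/def2-SVP in the gas phase. Beside it stand a reaction energy that comes to -29.9 kcal/mol between the separate, relaxed molecules of the two sides, in electronic energy at M06-2X/6-311+G(d,p)//B3LYP-D3(BJ)/def2-SVP in the gas phase and a reaction energy that comes to -33.8 kcal/mol between the separate, relaxed molecules of the two sides, in electronic energy at M06-2X/6-31G(d)//B3LYP-D3(BJ)/def2-SVP in the gas phase. Then come a reaction energy that comes to -28.8 kcal/mol between the separate, relaxed molecules of the two sides, in electronic energy at PBE0-D3(BJ)/def2-TZVP//B3LYP-D3(BJ)/def2-SVP in the gas phase and a reaction energy that comes to -27.4 kcal/mol between the separate, relaxed molecules of the two sides, in electronic energy at ωB97X-D/6-311+G(d,p)//B3LYP-D3(BJ)/def2-SVP in the gas phase. At the end of the row stands a reaction energy that comes to -25.6 kcal/mol between the separate, relaxed molecules of the two sides, in electronic energy at ωB97X-D/def2-TZVP//B3LYP-D3(BJ)/def2-SVP in the gas phase.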